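Start with the drawing: `C[N+:2](C)([C@H:8](C(N)=O)[CH3:7])[O-:6]>>NC(=O)[CH:8]=[CH2:7].C[N:2](C)[OH:6]`. As drawn, from left to right, this step is a Cope elimination. The left side is a single molecule, the amine oxide `[CH3:7][C@@H:8](C(N)=O)[N+:2](C)(C)[O-:6]`. Its carbon C8 bears a primary amide group and is bonded to N2, the nitrogen with the positive formal charge. O6, on that same nitrogen, has the negative formal charge. Next to C8 stands C7, a methyl carbon, and H7 is one of its three hydrogens. C8 is also a stereocentre as drawn. The right side has two separate molecules: acrylamide, `[CH2:7]=[CH:8]C(N)=O`, and dimethylhydroxylamine, `C[N:2](C)[OH:6]`. The one new bond on the product side is H7-O6. Two bonds are gone: H7-C7 and C8-N2. C7-C8 rises to a double bond in acrylamide, where C8 is a stereocentre no longer. In dimethylhydroxylamine, N2 and O6 have no formal charge. Geometries, harmonic frequencies and energies are all computed at B3LYP-D3(BJ)/def2-SVP in the gas phase; a reaction energy here is the product side's energy less the reactant side's, taken between the separate, relaxed molecules of the two sides; throughout this class one molecule becomes two. The correction of this step is -4.0 kcal/mol: its reaction energy is 15.1 kcal/mol in electronic energy and 11.1 kcal/mol with zero-point energy. Zero-point energy is what vibrations hold even at absolute zero; where one molecule splits, some of its vibrations turn into translation and rotation of the two parts, which takes from the product side's zero-point energy. Taking every class together, over 8,144 computed steps in which one molecule becomes two, none larger than 24 non-hydrogen atoms, the median of the corrections is -3.8 kcal/mol and four in five fall between -5.0 kcal/mol and -2.4 kcal/mol; without a class to go by, the estimate is the electronic reaction energy less 3.8 kcal/mol, give or take 1.4 kcal/mol. Counting this class alone, 66 steps give a median correction of -4.0 kcal/mol, four in five between -4.3 kcal/mol and -3.6 kcal/mol; the step told here stands inside that range. On a further step of the class the estimate of the reaction energy with zero-point energy is its electronic reaction energy less 4.0 kcal/mol, give or take 0.4 kcal/mol (how far that range reaches from its median); what the margin covers is the correction's spread, not the error of a reaction energy. For this step the count of molecules alone leads to 11.3 kcal/mol, the calculation to 11.1 kcal/mol: a gap of 0.2 kcal/mol, inside the count's margin of 1.4 kcal/mol. The class's rule on this step: 15.1 kcal/mol less 4.0 kcal/mol gives 11.1 kcal/mol, which is the computed value to the tenth; of the two the class's rule lands nearer.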